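`C[C:9](C)(C[CH:5]=[O:6])[CH:2]=O`

Which bonds have to be made and broken among C9, C2, C5 and O6? Read them off the reaction: `C[C:9](C)(C[CH:5]=[O:6])[CH:2]=O>>C[C:9]1(C)C[C@H:5]1[O:6][CH:2]=O`. The class of this step gathers steps that start from one molecule, drawn from two public data sets and recomputed at one level, in each of which, as here, a carbon-carbon bond forms, a carbon-oxygen bond forms, a carbon-carbon bond breaks and a carbon-oxygen double bond becomes a single bond. In the steps of one class the same bonds change and the same ones share an atom; the members have at most 10 non-hydrogen atoms.

Start with the reactant, a dialdehyde. C9 has four carbon neighbours: two methyl groups, the aldehyde carbon C2 and a methylene carbon. That methylene carbon is bonded on to C5, the carbon of the second aldehyde group, whose oxygen is O6. The chain from C2 to C5 has four carbons.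

What has to happen at C9? C9-C2 breaks, and C9-C5 forms in the same step. And at O6? C2-O6 forms, and C5-O6 drops to a single bond. At the saddle point the reacting atoms C9, C5, O6 and C2 form a ring of four atoms.

What do you find in the product? A new three-membered carbon ring stands there, made up of C9, C5 and the methylene carbon. C9 bears the two methyl groups, C5 bears one hydrogen and O6, and O6 links C5 to C2, now the carbon of a formate group. You are looking at a formate ester of a cyclopropanol.

B3LYP-D3(BJ)/def2-SVP, gas phase, for energies, geometries and harmonic frequencies alike; in this class one molecule passes through the saddle point, and both barriers count from the minimum at the reactant end of the path. The zero-point energy is the vibrational energy left at absolute zero; the saddle point's share less the starting point's is added to the electronic barrier. In electronic energy the barrier is 70.0 kcal/mol, with zero-point energy 69.3 kcal/mol: this step's correction comes to -0.7 kcal/mol. Four in five of 118 counted steps of the class show a correction from -3.8 kcal/mol to -1.5 kcal/mol, median -2.3 kcal/mol; this step's correction lies over that range. A margin of 1.5 kcal/mol around the electronic barrier less 2.3 kcal/mol took in at least four in five of these steps: keep it for a further step. Checked on this step itself: 67.7 kcal/mol from the rule, 69.3 kcal/mol from the calculation, a distance of 1.6 kcal/mol, outside the margin.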